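Student: In `C[C:3](=O)[CH:7](O)[CH:8](N)[OH:1]`, how does the hydroxyl group get from one carbon to the other while the chain splits, and where along the way does the energy peak?

Tutor: Look at the ring of atoms in which everything happens. It has four members: O1, C8, C7 and C3. In the reactant, written with labels as `C[C:3](=O)[CH:7](O)[CH:8](N)[OH:1]`, O1 is the hydroxyl oxygen on C8, the carbon that also bears the amino group. C8 is bonded to C7, which carries the other hydroxyl group, and C7 is bonded to C3, the carbonyl carbon with the methyl group. The one side of the ring that is open in the reactant is the side between C3 and O1.

Now read the products. They are `N/[CH:8]=[CH:7]/O` and `C[C:3](=O)[OH:1]`. O1 ends up on C3, so the C3-O1 bond forms. The acetyl carbon leaves the chain, so C7-C3 breaks. The oxygen leaves its old carbon, so C8-O1 breaks. What remains between C7 and C8 is drawn as a double bond in the product, so C7-C8 rises to a double bond.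

That leaves open questions. Where on the path does the transition state lie? How high is it? And does the carbon-carbon bond to the acetyl group give way at the same moment as the changes at the oxygen, or at another moment?

Two conventions before we walk. For the energies, barriers are counted from the minimum at the reactant end of the path; unless something else is named they are given in electronic energy, in the gas phase, at B3LYP-D3(BJ)/def2-SVP. For the bonds, charges are IAO charges and bond orders are Wiberg bond orders in the IAO basis.

Start with the oxygen, which has one old partner and one new one, and keep an eye on the acetyl carbon's link to the chain. The calculation gives that at 25% of the stretch of the path in which the bonds change the electronic energy at B3LYP-D3(BJ)/def2-SVP in the gas phase is 30.2 kcal/mol above the minimum at the reactant end of the path, with C3-O1 at 1.86 Å (bond order 0.34), C7-C3 at 1.58 Å (0.88), C8-O1 at 1.76 Å (0.62).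

Next, the top of the path. The calculation places it so that the transition state lies at 47% of the stretch of the path in which the bonds change. The height there comes out as a barrier of 39.1 kcal/mol in electronic energy above the minimum at the reactant end of the path at B3LYP-D3(BJ)/def2-SVP in the gas phase. With the energy taken again on the same geometry, the calculation gives a barrier of 41.6 kcal/mol in electronic energy above the minimum at the reactant end of the path at ωB97M-V/def2-TZVP//B3LYP-D3(BJ)/def2-SVP in the gas phase.

Now your question of sequence. For the new bond to the oxygen, along the path C3-O1 changes before C7-C3. For the old bond to the oxygen, along the path C8-O1 changes before C7-C3.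

Finally, look at the same three distances once again and read from them what is bonded to what. The calculation gives that at 100% of the stretch of the path in which the bonds change the electronic energy at B3LYP-D3(BJ)/def2-SVP in the gas phase is 11.0 kcal/mol above the minimum at the reactant end of the path, with C3-O1 at 1.35 Å (bond order 1.07), C7-C3 at 2.53 Å (0.06), C8-O1 at 2.72 Å (0.00).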